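The diene `Cl[C:9]1=[CH:8]C[CH:5]=[CH:3]1` is a five-membered ring with chlorine on C9, an inner carbon of the diene unit that runs from C8 through C9 and C3 to C5. C8 is bonded directly to C9, C5 is reached through C3, and a methylene group links C8 and C5. The imine `C/[N:7]=[CH:2]/c1cccnc1` carries a pyridyl ring on its carbon C2 and a methyl group on its nitrogen N7. Either end of the diene can take either end of the imine. In the two para paths, C5-C2 and C8-N7 form; in the two meta paths, C8-C2 and C5-N7 form. Each pairing has an exo and an endo path, and the exo para reaction as drawn is `Cl[C:9]1=[CH:8]C[CH:5]=[CH:3]1.C/[N:7]=[CH:2]/c1cccnc1>>C[N:7]1[C@H:8]2C[C@H:5]([CH:3]=[C:9]2Cl)[C@H:2]1c1cccnc1`. In all four paths two bonds form, and the reacting atoms make a ring of six atoms at the transition state. C2-N7, C5-C3 and C9-C8 each drop to a single bond, and C3-C9 rises to a double bond.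

From the structures, the forecaster reasoned that chlorine on C9 would act as a weak lone-pair donor and concentrate nucleophilic character at C8. The forecaster judged that the imine carbon C2 would be the electrophilic end of its molecule. It reasoned that the meta pairing of C8 with C2 would suit the polarities of both molecules, and that the para paths would lie higher. The forecaster thought that in the endo paths the pi system of the pyridyl ring could interact with the developing diene orbitals. The forecaster expected that endo would beat exo within each pairing, by a margin smaller than the gap between the pairings. The forecaster expected that endo meta would come lowest, then exo meta, then endo para, with exo para highest.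

The setting, unless another is named: electronic energy, ωB97M-V/def2-TZVP//B3LYP-D3(BJ)/def2-SVP, the gas phase, with a barrier measured from the separated molecules. The blind forecast that the barriers would rise in the order the endo meta path, the exo meta path, the endo para path and the exo para path does not hold: in rising order of the barrier in electronic energy above the separated molecules at ωB97M-V/def2-TZVP//B3LYP-D3(BJ)/def2-SVP in the gas phase: the exo meta path, 22.2 kcal/mol, and the exo para path, 23.1 kcal/mol, about the same; the endo meta path, 25.0 kcal/mol, and the endo para path, 25.9 kcal/mol, about the same.

What do the four saddle points look like? By bond order is meant the Wiberg bond order in the IAO basis, at B3LYP-D3(BJ)/def2-SVP. One optimised structure has 2.18 Å for C8-C2 and 2.00 Å for C5-N7 at the transition state of the exo meta path, and on average the two forming bonds stand at 45% of their change in bond order. With the other pairing, the geometry has 2.23 Å for C5-C2 and 1.99 Å for C8-N7 at the transition state of the exo para path, and on average the two forming bonds stand at 44% of their change in bond order. Then comes 2.42 Å for C8-C2 and 1.85 Å for C5-N7 at the transition state of the endo meta path, and at the transition state of the endo meta path, C8-C2 is less advanced than C5-N7. On average the two forming bonds stand at 45% of their change in bond order at the transition state of the endo meta path. The remaining geometry has 2.29 Å for C5-C2 and 1.94 Å for C8-N7 at the transition state of the endo para path, and on average the two forming bonds stand at 45% of their change in bond order. The transition state is central in all four paths.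

How far apart do the two exo barriers stand? The barrier in electronic energy above the separated molecules at ωB97M-V/def2-TZVP//B3LYP-D3(BJ)/def2-SVP in the gas phase of the exo para path and that of the exo meta path lie 0.9 kcal/mol apart, which counts as about the same. The exo meta path and the exo para path lie too close to name a winner. And how do the endo paths stand beside the exo meta path? The barrier in electronic energy above the separated molecules at ωB97M-V/def2-TZVP//B3LYP-D3(BJ)/def2-SVP in the gas phase of the endo meta path lies 2.8 kcal/mol above that of the exo meta path. The barrier in electronic energy above the separated molecules at ωB97M-V/def2-TZVP//B3LYP-D3(BJ)/def2-SVP in the gas phase of the endo para path lies 3.7 kcal/mol above that of the exo meta path. A second set of energies comes to a barrier on the exo meta path of 17.2 kcal/mol in electronic energy above the separated molecules at B3LYP-D3(BJ)/def2-SVP in the gas phase and a barrier on the exo para path of 17.4 kcal/mol in electronic energy above the separated molecules at B3LYP-D3(BJ)/def2-SVP in the gas phase. Beside these stand a barrier on the endo meta path of 18.3 kcal/mol in electronic energy above the separated molecules at B3LYP-D3(BJ)/def2-SVP in the gas phase and a barrier on the endo para path of 20.0 kcal/mol in electronic energy above the separated molecules at B3LYP-D3(BJ)/def2-SVP in the gas phase.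

Now the products of the four paths. In rising order of the reaction energy in electronic energy between the separate, relaxed molecules of the two sides at ωB97M-V/def2-TZVP//B3LYP-D3(BJ)/def2-SVP in the gas phase: the exo para path, -17.9 kcal/mol, and the exo meta path, -17.6 kcal/mol, about the same; the endo para path, -15.9 kcal/mol, and the endo meta path, -15.8 kcal/mol, about the same. Does the reaction energy go along with the barrier here?

Among the four paths, in every pair that differs in both, the lower barrier in electronic energy above the separated molecules at ωB97M-V/def2-TZVP//B3LYP-D3(BJ)/def2-SVP in the gas phase goes with the lower reaction energy between the separate, relaxed molecules of the two sides.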